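`C[C@@H](N)C(=O)Nc1nc([C:6](C)=[O:8])c(-c2cncc(N)c2)s1.[FeH2:3]<-1<-2(<-[C-]#[O+])<-[NH:5](CC[P:2]2(C)C)CC[P:9]1(C)C`

You asked what the iron does to the ketone in this drawing, and we can walk through it together. Begin with the organic partner. Its ketone is an acetyl group bound to a thiazole ring, at the ring carbon beside the ring nitrogen; C6 is the carbonyl carbon, O8 is its oxygen, and a methyl group completes the acetyl. The next ring carbon, beside the ring sulfur, carries a pyridine ring with an amino group. The ring carbon between nitrogen and sulfur carries the nitrogen of an amide, and that amide comes from alanine, with its free amino group and its methyl group on one stereocentre. Here is the whole step: `C[C@@H](N)C(=O)Nc1nc([C:6](C)=[O:8])c(-c2cncc(N)c2)s1.[FeH2:3]<-1<-2(<-[C-]#[O+])<-[NH:5](CC[P:2]2(C)C)CC[P:9]1(C)C>>C[C@@H](N)C(=O)Nc1nc([C@@H:6](C)[O-:8])c(-c2cncc(N)c2)s1.[FeH+:3]<-1<-2(<-[P:2](C)(CC[NH:5]2CC[P:9]1(C)C)C)<-[C-]#[O+]`.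

The source of coordinates and energies is OrbMol v2, which is a neural network potential. In one line, here is your answer. The step is the shift of a hydride from a pincer complex of iron to a carbonyl group, as far as the ion pair.

Now read the metal. In the starting complex Fe3 bears carbon monoxide and an amine pincer with two dimethylphosphino arms. Beside those ligands, Fe3 holds the hydrogens H3a and H3b. The pincer nitrogen N5 carries H5 and is linked by ethylene chains to P2 and P9, each with its methyl groups. One convention before we go on: an arrow in the drawing is a bond whose two electrons come from the ligand.

Which atoms move? In the drawing C6-H3b forms, and Fe3-H3b breaks. In the final drawing C6 holds its methyl group, the thiazole carbon, the former H3b and O8, and O8 carries a negative charge, while Fe3 carries a positive charge and keeps H3a and the carbon monoxide.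

The drawing leaves questions open. How do the partners meet? The two molecules make up one complex at the start. Where does H3b finish? The drawing leaves it out, but at the end H3b is still held by Fe3 as well. And what happens to H5? H5 stays on N5, and at the end it holds O8 in an ion pair, and its own move was not followed. Which spin state applies? The complex was taken as a singlet throughout. What can we say of the shape at the start and the end? Bond lengths at the start and the end are left out, as too few were checked.

Now the top itself, beginning with the hydrogen in flight. C6-H3b is 1.55 Å at the top, and at the top Fe3-H3b is 1.69 Å. O8-C6 stands at 1.26 Å at the top. O8···H5 is 1.66 Å at the top, and N5-H5 is 1.04 Å at the top. The frame around the metal remains to read. Fe3-H3a is 1.53 Å at the top. At the top Fe3-N5 reads 2.06 Å. Fe3-P2 is 2.19 Å at the top, and Fe3-P9 is 2.19 Å at the top.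

Energies come last. OrbMol v2 imitates ωB97M-V/def2-TZVPD, and a small network taught at that level on similar steps corrected the electronic energies. Electronic energies hold no zero-point energy, and a hydrogen moves in this step. Counting starts at the starting minimum, with gas-phase electronic energy. The step needs a climb of 11.0 kcal/mol to the saddle point. Just one starting arrangement and conformer of the partners was followed. The ion pair faces a return barrier of 2.5 kcal/mol. Counted from the start, the final form is 8.5 kcal/mol higher. One barrier of the step, forward or back, is near the error of the method.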